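The forecaster could see the structures, the bonds that change, the level and the medium; it could not see any number of the calculation. The step as drawn is `O=C[c:6]1[cH:5][cH:2]o[cH:9]1.FC[CH:3]=[O:4]>>O=C[C:6]1=[CH:5][C@@H:2]2O[C@H:9]1[C@@H:3](CF)[O:4]2`.

As drawn, from left to right, this step is a hetero-Diels-Alder reaction of a diene with a heterodienophile.

Partner A is `O=C[c:6]1[cH:5][cH:2]o[cH:9]1`, which bears C2, C5, C6 and C9, and partner B is `[O:4]=[CH:3]CF`, which bears C3 and O4. In partner A a five-membered ring holds one oxygen between C2 and C9, and a formyl group stands on C6. Partner B carries a fluoromethyl group on C3, the carbon of its carbonyl group. Two bonds form, C9-C3 and C2-O4. The ring oxygen stays between C2 and C9 as a bridge of the bicyclic product. C6-C5 rises to a double bond, while C9-C6, C5-C2 and C3-O4 drop to single bonds.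

How high should the climb be? The forecaster reasoned that the five-membered ring would be a reluctant diene, since it would give up its ring stabilisation on closing. The forecaster judged the aldehyde carbonyl a weak two-atom partner. The formyl group on C6 should weaken the ring's donation into the carbonyl carbon, and the fluoromethyl group should do little to compensate. The forecaster judged the pair poorly matched, and it expected a barrier above that of an activated carbon-carbon pair.

What should the two new contacts look like at the saddle point? The forecaster mistook C9 for the nucleophilic end of the diene, which with the formyl group on C6 is C2, and took C3 as the electrophilic end of partner B, so it expected C9-C3 to be the tighter contact. C2-O4 should stay the longer contact, since the carbonyl oxygen would attack C2 only weakly.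

Where should the saddle point lie along the path? The ring would have to give up its stabilisation, and the step should be mildly exothermic at best, so the transition state should be central.

What does the calculation locate? It has a transition state on the exo path with a single imaginary frequency of 481i cm-1, and the reacting atoms form a ring of six atoms there. As for the mode itself, of the stretching of the two forming bonds in the imaginary mode, C9-C3 makes up 60%.

How long are the two contacts? The optimised structure has C9-C3 measuring 1.84 Å at the transition state. The forecast of 2.05 Å for C9-C3 came out 0.21 Å too long. For the contact to oxygen, the same structure shows C2-O4 measuring 2.06 Å. The forecast of 2.35 Å for C2-O4 came out 0.29 Å too long. The finished bonds appear as C9-C3 measuring 1.56 Å at the product end of the path and C2-O4 measuring 1.45 Å.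

How far have the bonds come? Here by bond order is meant the Wiberg bond order in the IAO basis, by charge the IAO charge, at B3LYP-D3(BJ)/def2-SVP. The bond order of C9-C3 at the transition state, 0.60, is larger than that of C2-O4, 0.35. C9-C3 has covered 63% of the way to its product bond order at the transition state, and C2-O4 has covered 38% of the way to its product bond order. On average the two forming bonds stand at 50% of their change in bond order. The blind forecast that the transition state would be central holds: the saddle point is central. The path has a single stage.

What happens inside each partner at that point? Partner A shows a C6-C5 bond order of 1.52 at the transition state, a C9-C6 bond order of 1.15 and a C5-C2 bond order of 1.26. Partner B shows a C3-O4 bond order of 1.33.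

Which way does charge travel between the two molecules? In the calculation, partner A has given up 0.28 e of charge at the transition state, and partner B has taken up 0.28 e of charge at the transition state.

What remains are the energies. For these, the level is PBE0-D3(BJ)/def2-TZVP//B3LYP-D3(BJ)/def2-SVP in the gas phase, the energies are given in electronic energy and a barrier is counted from the separated molecules, unless something else is named. On the frontier orbitals, the gap from the HOMO of partner A to the LUMO of partner B at B3LYP-D3(BJ)/def2-SVP, 5.6 eV, is smaller than the gap from the HOMO of partner B to the LUMO of partner A at B3LYP-D3(BJ)/def2-SVP, 5.9 eV. Bending the two molecules into their saddle-point shapes has its price: the electronic distortion energy of partner B at B3LYP-D3(BJ)/def2-SVP in the gas phase, 20.0 kcal/mol, is smaller than that of partner A, 28.3 kcal/mol. Against that stands an electronic interaction energy of -28.2 kcal/mol between the two distorted partners at the transition state at B3LYP-D3(BJ)/def2-SVP in the gas phase.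

What does the whole step yield? Between its two ends the calculation has a reaction energy of -2.6 kcal/mol at PBE0-D3(BJ)/def2-TZVP//B3LYP-D3(BJ)/def2-SVP in the gas phase, in electronic energy, between the separate, relaxed molecules of the two sides.

How high is the climb, then? A first figure for it is a 20.0 kcal/mol barrier at B3LYP-D3(BJ)/def2-SVP in the gas phase, in electronic energy, above the separated molecules. The second figure is a 19.8 kcal/mol barrier at PBE0-D3(BJ)/def2-TZVP//B3LYP-D3(BJ)/def2-SVP in the gas phase, in electronic energy, above the separated molecules. The blind forecast of 27.0 kcal/mol for the barrier in electronic energy above the separated molecules at PBE0-D3(BJ)/def2-TZVP//B3LYP-D3(BJ)/def2-SVP in the gas phase came out 7.2 kcal/mol too high.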